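Notes to self on this step. In `C=C[C:9]#[N+:1][O-:3]`, C9 bears a vinyl group and is triple-bonded to N1, and N1 carries O3; the formal charges are plus on N1 and minus on O3. In `[CH:7]#[C:8]C(C)=O`, C8 bears an acetyl group and is triple-bonded to C7, and C7 is the terminal carbon with its one hydrogen. So one reacting carbon, C9, has the vinyl group right on it, one reacting carbon of the alkyne, C8, has the acetyl group on it, and C7 has hydrogen alone. The whole step as drawn: `C=C[C:9]#[N+:1][O-:3].CC(=O)[C:8]#[CH:7]>>C=C[c:9]1[n:1][o:3][cH:7][c:8]1C(C)=O`

As drawn, from left to right, this step is a 1,3-dipolar cycloaddition of a nitrile oxide to an alkyne.

Reading across the arrow, C9-C8 forms and O3-C7 forms: two new bonds, tying both ends of the nitrile oxide to the two alkyne carbons. The product as drawn holds a ring of five atoms. Going round it: C9, N1, O3, C7, C8. The vinyl group stays on C9, the acetyl group stays on C8, and C7 keeps its hydrogen. Open from the drawing alone: how high the barrier stands, where the transition state lies, and how far the new bonds have come there.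

Conventions for everything below: unless the sentence names something else, read every energy as electronic energy at B3LYP-D3(BJ)/def2-SVP in the gas phase and every barrier as measured from the complex of the two partners. Likewise, by bond order is meant the Wiberg bond order in the IAO basis, by charge the IAO charge.

Now follow the path from the reactant end. The atoms to look at are C9 and C8 on one side of the coming ring, O3 and C7 on the other. 1% into the stretch of the path in which the bonds change, the electronic energy at B3LYP-D3(BJ)/def2-SVP in the gas phase stands at 10.8 kcal/mol above the complex of the two partners; C9-C8 is 2.61 Å long (bond order 0.05), O3-C7 is 2.46 Å long (0.08).

Where does the transition state lie? 28% of the stretch of the path in which the bonds change lies before the transition state. How high does the top stand? The calculation gives a barrier of 16.4 kcal/mol at B3LYP-D3(BJ)/def2-SVP in the gas phase, in electronic energy, above the complex of the two partners, next to a barrier of 18.0 kcal/mol at ωB97M-V/def2-TZVP//B3LYP-D3(BJ)/def2-SVP in the gas phase, in electronic energy, above the complex of the two partners. How far have the two new bonds come there? The two forming bonds have made 20% of their change in bond order at the transition state, on average: by that measure (under 40% early, over 60% late) it is early; where it lies on the way, in per cent of the stretch, is another measure. Along the path the bonds change in one stage.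

Now C9-C8 and O3-C7 once more, in the closing part of the stretch. 98% into the stretch of the path in which the bonds change, the electronic energy at B3LYP-D3(BJ)/def2-SVP in the gas phase stands at 59.9 kcal/mol below the complex of the two partners; C9-C8 is 1.52 Å long (bond order 1.12), O3-C7 is 1.43 Å long (1.09). At 98% of that stretch the path is not yet at its end: the energy there lies 15.4 kcal/mol above the minimum at the product end of the path. The step comes to a reaction energy of -75.3 kcal/mol at B3LYP-D3(BJ)/def2-SVP in the gas phase, in electronic energy, between the minima at the two ends of the path.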